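I start with what is drawn. The diene is `COC/[CH:4]=[CH:1]/[CH:3]=[CH2:7]`. C4 carries a methoxymethyl group. C7 is a plain methylene end. C1 and C3 sit between them. The other molecule is `C=C[CH:9]=[O:2]`. C9 is the aldehyde carbon, and a vinyl group hangs on it. O2 is the carbonyl oxygen.

Now the product, `C=C[C@@H:9]1[C@@H:4](COC)[CH:1]=[CH:3][CH2:7][O:2]1`. I trace the ring as drawn: O2, C9, C4, C1, C3, C7, back to O2. Six atoms, one of them oxygen. The vinyl group is still there on C9, untouched. So the carbonyl group reacted, and the alkene of this molecule stayed out.

I commit to the bond list. C4-C9 forms. C7-O2 forms. C4-C1 drops to a single bond. C3-C7 drops to a single bond. C9-O2 drops to a single bond. C1-C3 rises to a double bond. At the saddle point the reacting atoms form a ring of six atoms, and its shape is exo.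

The saddle point and the minima on both sides were optimised at B3LYP-D3(BJ)/def2-SVP. Every other level is a single point on those geometries. How high is the barrier? How much does the number depend on the level named beside it? I fix the convention before any energy: the level is B3LYP-D3(BJ)/def2-SVP in the gas phase and the energies are given in electronic energy, unless something else is named; a barrier is counted from the separated molecules.

Shifts come before barriers. I begin with the level that keeps the basis set of the geometry: in electronic energy in the gas phase, the change from B3LYP-D3(BJ)/def2-SVP to PBE0-D3(BJ)/def2-SVP//B3LYP-D3(BJ)/def2-SVP lowers the barrier, counted from the separated molecules, by 1.8 kcal/mol. Next level: in electronic energy in the gas phase, the change from B3LYP-D3(BJ)/def2-SVP to M06-2X/6-311+G(d,p)//B3LYP-D3(BJ)/def2-SVP raises the barrier, counted from the separated molecules, by 4.2 kcal/mol. Same name in front, other basis set: in electronic energy in the gas phase, the change from B3LYP-D3(BJ)/def2-SVP to M06-2X/def2-TZVP//B3LYP-D3(BJ)/def2-SVP raises the barrier, counted from the separated molecules, by 5.4 kcal/mol. One level remains: in electronic energy in the gas phase, the change from B3LYP-D3(BJ)/def2-SVP to ωB97M-V/def2-TZVP//B3LYP-D3(BJ)/def2-SVP raises the barrier, counted from the separated molecules, by 6.2 kcal/mol.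

Now the barriers themselves, same order. The starting value is a barrier in electronic energy above the separated molecules at B3LYP-D3(BJ)/def2-SVP in the gas phase that comes to 20.9 kcal/mol. Then I write down a barrier in electronic energy above the separated molecules at PBE0-D3(BJ)/def2-SVP//B3LYP-D3(BJ)/def2-SVP in the gas phase that comes to 19.1 kcal/mol. After it stands a barrier in electronic energy above the separated molecules at M06-2X/6-311+G(d,p)//B3LYP-D3(BJ)/def2-SVP in the gas phase that comes to 25.1 kcal/mol. Next I note a barrier in electronic energy above the separated molecules at M06-2X/def2-TZVP//B3LYP-D3(BJ)/def2-SVP in the gas phase that comes to 26.3 kcal/mol. The list closes with a barrier in electronic energy above the separated molecules at ωB97M-V/def2-TZVP//B3LYP-D3(BJ)/def2-SVP in the gas phase that comes to 27.1 kcal/mol.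

What does the step release? Reaction energies get their own pass. The geometry's own level yields a reaction energy in electronic energy between the separate, relaxed molecules of the two sides at B3LYP-D3(BJ)/def2-SVP in the gas phase that comes to -22.1 kcal/mol. Then comes a reaction energy in electronic energy between the separate, relaxed molecules of the two sides at PBE0-D3(BJ)/def2-SVP//B3LYP-D3(BJ)/def2-SVP in the gas phase that comes to -30.5 kcal/mol. The third entry is a reaction energy in electronic energy between the separate, relaxed molecules of the two sides at M06-2X/6-311+G(d,p)//B3LYP-D3(BJ)/def2-SVP in the gas phase that comes to -25.0 kcal/mol. The fourth is a reaction energy in electronic energy between the separate, relaxed molecules of the two sides at M06-2X/def2-TZVP//B3LYP-D3(BJ)/def2-SVP in the gas phase that comes to -24.0 kcal/mol. The fifth is a reaction energy in electronic energy between the separate, relaxed molecules of the two sides at ωB97M-V/def2-TZVP//B3LYP-D3(BJ)/def2-SVP in the gas phase that comes to -24.1 kcal/mol.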